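The bonds to make and break in `C[c:6]1nc[cH:8][n:4][n:5]1.Br[C:1]#[CH:3]>>C[c:6]1nc[cH:8][c:1](Br)[cH:3]1.[N:4]#[N:5]` are these: C6-C3 and C8-C1 form, while C6-N5 and N4-C8 break. Partner A is `C[c:6]1nc[cH:8][n:4][n:5]1`, which bears N4, N5, C6 and C8, and partner B is `[CH:3]#[C:1]Br`, which bears C1 and C3. As drawn, from left to right, this step is a Diels-Alder reaction of a triazine or pyridazine with an alkyne in which dinitrogen leaves in the same kinetic step. From the saddle point the path followed at this level leads down to the aromatic ring and dinitrogen and passes the bicyclic adduct's geometry without stopping at a minimum.

Let us walk round the drawing. Partner A is a six-membered ring. N4 and N5 are joined to each other, C6 stands next to N5, C8 stands next to N4, and one further nitrogen and one further ring carbon link C6 to C8. Both bonds that break flank the link between N4 and N5, so those two nitrogens leave as one molecule. A methyl group sits on C6 and a hydrogen on C8. On partner B, bromine sits on C1 and a hydrogen on C3. C6, with its methyl group, meets the end bearing hydrogen, and C8 meets the end bearing bromine.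

The charges are IAO charges and the bond orders are of Wiberg's kind, in the IAO basis, at B3LYP-D3(BJ)/def2-SVP.

Now our questions. Do C6-C3 and C8-C1 form in step, or does one run ahead? Have C6-N5 and N4-C8 begun to give way by the saddle point? Which partner gives electrons to the other? How high is the climb, and where does the step end?

We start with the new pair at the saddle point. The optimised structure has C6-C3 at 2.20 Å and C8-C1 at 2.19 Å and C6-N5 at 1.39 Å and N4-C8 at 1.38 Å at the transition state. C6-C3 stands at 23% of its change in bond order, and C8-C1 stands at 23% of its change in bond order. For the sequence of this pair, along the path C8-C1 and C6-C3 change together, and at the transition state, C8-C1 and C6-C3 are about equally far along.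

Turning to the ring bonds that have to go, C6-N5 stands at 16% of its change in bond order at the transition state, and N4-C8 stands at 15% of its change in bond order. Set against the new pair, along the path C6-C3 changes before C6-N5, and along the path N4-C8 lags behind C8-C1.

Look also at the link between the two nitrogens and the link between the two carbons of partner B. At the saddle point we find N5-N4 with a bond order of 1.62 at the transition state and C3-C1 with a bond order of 2.45.

Where does this point lie between the two ends? The transition state is early, and on average the four forming and breaking bonds stand at 19% of their change in bond order at the transition state. The path runs in two stages through a single transition state, with no minimum between them.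

On the flow of electrons, we look to the frontier orbitals, where the gap from the HOMO of partner B to the LUMO of partner A at B3LYP-D3(BJ)/def2-SVP, 5.3 eV, is smaller than the gap from the HOMO of partner A to the LUMO of partner B at B3LYP-D3(BJ)/def2-SVP, 6.4 eV. The saddle point carries a net charge of 0.01 e on partner A at the transition state and a net charge of -0.01 e on partner B at the transition state.

Now the climb. The setting, unless another is named: electronic energy, PBE0-D3(BJ)/def2-SVP//B3LYP-D3(BJ)/def2-SVP, the gas phase, with a barrier measured from the separated molecules. The calculation finds a barrier that comes to 18.2 kcal/mol above the separated molecules, in electronic energy at PBE0-D3(BJ)/def2-SVP//B3LYP-D3(BJ)/def2-SVP in the gas phase. And the end of the step, at `Cc1cc(Br)ccn1` and `N#N`? Here we come to a reaction energy that comes to -105.8 kcal/mol between the separate, relaxed molecules of the two sides, in electronic energy at PBE0-D3(BJ)/def2-SVP//B3LYP-D3(BJ)/def2-SVP in the gas phase.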